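On seeing `COC(=O)[c:3]1[n:4][n:5][cH:2][n:1][n:8]1.C1CC1[C:11]#[CH:7]>>COC(=O)[C@:3]12[N:4]=[N:5][C@H:2]([N:1]=[N:8]1)[C:11](C1CC1)=[CH:7]2`, the forecaster mistakenly reasoned that the ester group on C3 would make C3 the more electrophilic ring carbon, whereas such a π acceptor activates the far ring carbon, C2, by resonance. As drawn, from left to right, this step is a Diels-Alder reaction of an azine with an alkyne. Partner A is `COC(=O)[c:3]1[n:4][n:5][cH:2][n:1][n:8]1`, which bears N1, C2, C3, N4, N5 and N8, and partner B is `[CH:7]#[C:11]C1CC1`, which bears C7 and C11. Partner A is a six-membered ring of four nitrogen atoms and two carbon atoms, and one of its carbon atoms bears the ester group while the other bears a hydrogen atom. Partner B is a terminal alkyne with a cyclopropyl group on its inner carbon. Two bonds form, C3-C7 and C2-C11. In the drawn product, C3 and C2 are bridgeheads joined by three bridges: N4 and N5, N8 and N1, and C7 and C11.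

From that mistaken premise about the ester, the forecaster reasoned that C2 would be less activated, since it carries only hydrogen. The cyclopropyl group on C11 should act as a donor, which should make C7 the nucleophilic end of the triple bond. The forecaster concluded that C7 should pair with C3. C3-C7 was expected to be appreciably shorter than C2-C11 at the transition state. The forecaster judged the ester-bearing ring to be a strong electron-poor partner, and it reasoned that an alkyne should be a less reactive one. The free-energy barrier was thought to combine the resulting electronic barrier with an entropic penalty for bringing two molecules together. Because the step should be strongly exergonic and the forming bonds should still be long, the transition state should sit on the early side of the path.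

The calculation locates a saddle point with a single imaginary frequency of 438i cm-1. The path runs in one stage. In the imaginary mode, C3-C7 makes up 59% of the stretching of the two forming bonds in the imaginary mode, and C2-C11 makes up 41% of the stretching of the two forming bonds in the imaginary mode. At the ester-bearing carbon, the optimised structure has a C3-C7 distance of 2.09 Å at the transition state. The forecast of 2.15 Å for C3-C7 came out 0.06 Å too long, which counts as a hit. The new bond there ends with a C3-C7 distance of 1.48 Å at the product end of the path. On the hydrogen-bearing side, the transition state shows a C2-C11 distance of 2.29 Å at the transition state. The forecast of 2.45 Å for C2-C11 came out 0.16 Å too long. That bond ends with a C2-C11 distance of 1.50 Å at the product end of the path. Set side by side, C3-C7 at the transition state, 2.09 Å, is shorter than C2-C11, 2.29 Å.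

The question of height comes next. What follows is free energy (harmonic, 1 M) at ωB97M-V/def2-TZVP on geometries from B3LYP-D3(BJ)/def2-SVP in the gas phase, with each barrier counted from the separated molecules, wherever nothing else is named. The electronic climb comes to a barrier of 9.2 kcal/mol at B3LYP-D3(BJ)/def2-SVP in the gas phase, in electronic energy, above the separated molecules. Reshaping the two molecules carries a cost, and the electronic distortion energy of partner A at B3LYP-D3(BJ)/def2-SVP in the gas phase, 22.1 kcal/mol, is larger than that of partner B, 8.6 kcal/mol. Attraction between them appears as an electronic interaction energy of -21.6 kcal/mol between the two distorted partners at the transition state at B3LYP-D3(BJ)/def2-SVP in the gas phase. The computed climb in free energy is a barrier of 25.6 kcal/mol at ωB97M-V/def2-TZVP//B3LYP-D3(BJ)/def2-SVP in the gas phase, in free energy (harmonic, 1 M), above the separated molecules. The blind forecast of 27.5 kcal/mol for the barrier in free energy (harmonic, 1 M) above the separated molecules at ωB97M-V/def2-TZVP//B3LYP-D3(BJ)/def2-SVP in the gas phase came out 1.9 kcal/mol too high, which counts as a hit. The step as a whole comes out with a reaction energy of -29.0 kcal/mol at ωB97M-V/def2-TZVP//B3LYP-D3(BJ)/def2-SVP in the gas phase, in free energy (harmonic, 1 M), between the separate, relaxed molecules of the two sides.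

What remains is the electronic state of the saddle point. Charges are IAO charges and bond orders are Wiberg bond orders in the IAO basis, at B3LYP-D3(BJ)/def2-SVP. Across the gap between the partners, partner A has taken up 0.15 e of charge at the transition state, and partner B has given up 0.15 e of charge at the transition state. The alkyne unit keeps a bond order of 2.45 for C7-C11 at the transition state. Inside the ring, the same structure has a bond order of 1.58 for N4-N5 and a bond order of 1.58 for N8-N1. For the bonds being made, the bond order of C3-C7 at the transition state, 0.36, is larger than that of C2-C11, 0.26. In terms of progress, C3-C7 has covered 35% of the way to its product bond order at the transition state, and C2-C11 has covered 25% of the way to its product bond order. The two forming bonds have made 30% of their change in bond order on average. On the position of the saddle point along the path, the blind forecast that the transition state would be early holds: the transition state is early.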